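Start with what the drawing itself can vouch for: `[CH:2]#[N+:1][S-:6].C1C[C:8](=[O:7])CCO1>>C1C[C:8]2(CCO1)[S:6][N:1]=[CH:2][O:7]2`. On the left stands `[CH:2]#[N+:1][S-:6]`. C2 carries a hydrogen and is bonded to N1, and N1 is bonded to S6. N1 bears the formal positive charge, S6 the formal negative one. Its partner is `[O:7]=[C:8]1CCOCC1`, where C8 is double-bonded to O7 and has a methylene group on either side. Its ring has six members, one of them an oxygen. From C8, each way round the ring leads through two methylene groups to that oxygen.

What has to change? C2-O7 forms, and S6-C8 forms. O7-C8 drops to a single bond. C2-N1 is drawn triple on the left and double on the right. The product holds a new five-membered ring, which shares one carbon with the old six-membered ring.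

The step drawn here, read from left to right, is a 1,3-dipolar cycloaddition of a nitrile sulfide to a carbonyl group.

Before any number is taken at face value, one has to ask where it comes from. The saddle point and the minima on both sides were optimised at B3LYP-D3(BJ)/def2-SVP, and every other level here is a single point on those geometries. Two questions stay open. How high is the barrier? And how far apart do the levels put it?

Unless something else is named, barriers are counted from the separated molecules and given in electronic energy, in the gas phase, at B3LYP-D3(BJ)/def2-SVP. The step has a barrier of 6.1 kcal/mol in electronic energy above the separated molecules at B3LYP-D3(BJ)/def2-SVP in the gas phase.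

Does that figure belong to one level alone? Each single point has to be asked in turn. The first brings a barrier of 12.2 kcal/mol in electronic energy above the separated molecules at B3LYP/6-31G(d)//B3LYP-D3(BJ)/def2-SVP in the gas phase. The second brings a barrier of 12.5 kcal/mol in electronic energy above the separated molecules at B3LYP/def2-SVP//B3LYP-D3(BJ)/def2-SVP in the gas phase. Next comes a barrier of 8.7 kcal/mol in electronic energy above the separated molecules at M06-2X/6-31G(d)//B3LYP-D3(BJ)/def2-SVP in the gas phase. After it stands a barrier of 7.4 kcal/mol in electronic energy above the separated molecules at PBE0-D3(BJ)/def2-TZVP//B3LYP-D3(BJ)/def2-SVP in the gas phase. The series closes with a barrier of 11.8 kcal/mol in electronic energy above the separated molecules at ωB97X-D/def2-TZVP//B3LYP-D3(BJ)/def2-SVP in the gas phase.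

The same doubt applies to the other end of the step: what does closing the new ring release? The level of the geometries has a reaction energy of -35.8 kcal/mol in electronic energy between the separate, relaxed molecules of the two sides at B3LYP-D3(BJ)/def2-SVP in the gas phase. The first single point brings a reaction energy of -29.6 kcal/mol in electronic energy between the separate, relaxed molecules of the two sides at B3LYP/6-31G(d)//B3LYP-D3(BJ)/def2-SVP in the gas phase. The second brings a reaction energy of -28.5 kcal/mol in electronic energy between the separate, relaxed molecules of the two sides at B3LYP/def2-SVP//B3LYP-D3(BJ)/def2-SVP in the gas phase. Next comes a reaction energy of -41.8 kcal/mol in electronic energy between the separate, relaxed molecules of the two sides at M06-2X/6-31G(d)//B3LYP-D3(BJ)/def2-SVP in the gas phase. After it stands a reaction energy of -42.4 kcal/mol in electronic energy between the separate, relaxed molecules of the two sides at PBE0-D3(BJ)/def2-TZVP//B3LYP-D3(BJ)/def2-SVP in the gas phase. The series closes with a reaction energy of -37.6 kcal/mol in electronic energy between the separate, relaxed molecules of the two sides at ωB97X-D/def2-TZVP//B3LYP-D3(BJ)/def2-SVP in the gas phase.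

Back to the barrier: how large is each gap to the level of the geometries? Taken in the same order, the first gap is this: with B3LYP-D3(BJ)/def2-SVP as the reference, B3LYP/6-31G(d)//B3LYP-D3(BJ)/def2-SVP gives a barrier, counted from the separated molecules, that is 6.1 kcal/mol higher, in electronic energy in the gas phase. For the next level in the series, with B3LYP-D3(BJ)/def2-SVP as the reference, M06-2X/6-31G(d)//B3LYP-D3(BJ)/def2-SVP gives a barrier, counted from the separated molecules, that is 2.6 kcal/mol higher, in electronic energy in the gas phase. One level on, with B3LYP-D3(BJ)/def2-SVP as the reference, PBE0-D3(BJ)/def2-TZVP//B3LYP-D3(BJ)/def2-SVP gives a barrier, counted from the separated molecules, that is 1.3 kcal/mol higher, in electronic energy in the gas phase. At the end of the series, with B3LYP-D3(BJ)/def2-SVP as the reference, ωB97X-D/def2-TZVP//B3LYP-D3(BJ)/def2-SVP gives a barrier, counted from the separated molecules, that is 5.7 kcal/mol higher, in electronic energy in the gas phase.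

One term can be examined on its own: what does the dispersion term do to this barrier? At B3LYP-D3(BJ)/def2-SVP, in electronic energy, the D3(BJ) dispersion term lowers the barrier, counted from the separated molecules, by 6.4 kcal/mol.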